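I start with what is drawn. The ylide `[CH:6]#[N+:1][CH2-:2]` has a methylene end, C2, with the formal negative charge, a positive N1 in the middle, and C6 bearing one hydrogen. The alkene `CO/[CH:9]=[CH:8]/C#N` carries a methoxy group on C9 and a cyano group on C8. The product `CO[C@H:9]1[CH:6]=[N:1][CH2:2][C@@H:8]1C#N` is a five-membered ring. Two bonds form: C6-C9 closes on the methoxy side and C2-C8 closes on the cyano side. C9-C8 drops to a single bond, and C6-N1 drops from a triple to a double bond.

How high is the climb? The forecaster reasoned that the ylide is a very reactive partner with its electron density gathered at the methylene end, but that polarity is probably mistaken, as the nucleophilic end of such a nitrile ylide is usually the other carbon, C6. It thought that the cyano group makes the alkene ready to accept electrons, while it thought that the methoxy group works against that. From its picture of the ylide the forecaster judged, probably wrongly, that joining the methylene end to the cyano-bearing carbon is the less matched orientation. The barrier should therefore sit above that of a bare acceptor alkene, yet it should stay low in absolute terms. For the reaction energy the forecaster expected a strongly negative value, since it reasoned that two new sigma bonds replace two pi bonds and that the charge separation of the ylide is discharged.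

Now I need a convention: barriers are counted from the separated molecules; unless something else is named they are given in electronic energy, in the gas phase, at ωB97M-V/def2-TZVP//B3LYP-D3(BJ)/def2-SVP. On that footing the saddle point stands for a 6.1 kcal/mol barrier in electronic energy above the separated molecules at ωB97M-V/def2-TZVP//B3LYP-D3(BJ)/def2-SVP in the gas phase. The blind forecast of 9.0 kcal/mol for the barrier in electronic energy above the separated molecules at ωB97M-V/def2-TZVP//B3LYP-D3(BJ)/def2-SVP in the gas phase lies 2.9 kcal/mol over the calculated value. As for the energy of the whole step, the blind forecast of -55.0 kcal/mol for the reaction energy in electronic energy between the separate, relaxed molecules of the two sides at ωB97M-V/def2-TZVP//B3LYP-D3(BJ)/def2-SVP in the gas phase lies 13.6 kcal/mol over the calculated value.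

Next I change the kind of energy. With zero-point energy I get a 7.2 kcal/mol barrier in electronic energy with zero-point energy above the separated molecules at ωB97M-V/def2-TZVP//B3LYP-D3(BJ)/def2-SVP in the gas phase. The enthalpy version is a 6.7 kcal/mol barrier in enthalpy above the separated molecules at ωB97M-V/def2-TZVP//B3LYP-D3(BJ)/def2-SVP in the gas phase. Then comes an 18.7 kcal/mol barrier in free energy (harmonic, 1 atm) above the separated molecules at ωB97M-V/def2-TZVP//B3LYP-D3(BJ)/def2-SVP in the gas phase. With the low modes treated differently I read a 19.0 kcal/mol barrier in free energy (low modes after Grimme, 1 atm) above the separated molecules at ωB97M-V/def2-TZVP//B3LYP-D3(BJ)/def2-SVP in the gas phase. The standard state is the reference concentration or pressure at which each species is counted when a free energy is quoted. Changing it leaves me with a 16.8 kcal/mol barrier in free energy (harmonic, 1 M) above the separated molecules at ωB97M-V/def2-TZVP//B3LYP-D3(BJ)/def2-SVP in the gas phase.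

Last, the starting point of the count. The two partners form a complex, and from there the same saddle point means an 11.2 kcal/mol barrier in electronic energy above the complex of the two partners at ωB97M-V/def2-TZVP//B3LYP-D3(BJ)/def2-SVP in the gas phase. In free energy that zero yields a 14.6 kcal/mol barrier in free energy (harmonic, 1 atm) above the complex of the two partners at ωB97M-V/def2-TZVP//B3LYP-D3(BJ)/def2-SVP in the gas phase. On the distance between the two zeros, counted from the complex of the two partners the barrier in electronic energy at B3LYP-D3(BJ)/def2-SVP in the gas phase is 6.5 kcal/mol higher than counted from the separated molecules. Keep basis-set superposition in mind: with a double-zeta basis, partners that sit close use each other's basis functions, so the complex and the saddle point both come out a few kcal/mol too low relative to the separated molecules.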